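`COC(=O)C[N+:5]([B-:2](Cl)(Cl)[CH2:1][CH:7]=[CH2:9])=[CH2:8]`

Notes to self. B2 carries two chlorines and an allyl group, attached through C1, and carries a formal minus charge. It is bonded to N5, which has the formal plus charge. N5 also holds a methylene bearing the methyl ester and is double-bonded to C8, a bare methylene end. The allyl group runs C1, C7, C9, with C9-C7 drawn double and C9 as its own methylene end. The reaction as drawn: `COC(=O)C[N+:5]([B-:2](Cl)(Cl)[CH2:1][CH:7]=[CH2:9])=[CH2:8]>>COC(=O)C[N:5]([B:2](Cl)Cl)[CH2:8][CH2:9][CH:7]=[CH2:1]`.

As drawn, from left to right, this step is a transfer of the allyl group from boron to the imine carbon within the adduct of an allylborane with an imine, over a ring of six, giving an aminoborane.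

C9-C8 forms, and C1-B2 breaks. C9-C7 drops to a single bond, N5-C8 drops to a single bond, and C7-C1 rises to a double bond. At the saddle point, the reacting atoms B2, N5, C8, C9, C7 and C1 form a ring of six atoms, in a boat. New in the product is a four-carbon chain on N5, running C8, C9, C7, C1 and ending in a terminal alkene. B2 now bears just N5 and its two chlorines, and neither B2 nor N5 has a formal charge.

Barriers from the reactant at its lowest located minimum, in electronic energy, in the gas phase, on geometries optimised at B3LYP-D3(BJ)/def2-SVP. 12.6 kcal/mol at B3LYP-D3(BJ)/def2-SVP, 14.3 kcal/mol at B3LYP-D3(BJ)/def2-TZVP: this step's barrier moves by +1.7 kcal/mol between the two. In its class, 192 steps computed alike, the same change comes to +1.4 kcal/mol in the median and to between +1.0 kcal/mol and +1.9 kcal/mol in eight of ten: this step lies inside that span. The class's median added to the barrier at B3LYP-D3(BJ)/def2-SVP estimates the barrier at B3LYP-D3(BJ)/def2-TZVP for a next step computed alike, 0.5 kcal/mol being the allowance: the sum lay that near in eight of ten or more of the steps counted. Two distances for this step: 1.7 kcal/mol between its barriers at B3LYP-D3(BJ)/def2-SVP and at B3LYP-D3(BJ)/def2-TZVP as they stand, 0.3 kcal/mol once the median is added (14.0 kcal/mol): the latter is within the allowance. This step is one of the 192 steps counted.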